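`COC(OC)[c:3]1[n:11][n:10][cH:1][n:8][n:5]1.[CH:6]#[CH:2]`

C3-C6 and C1-C2 are the two bonds that have to be made, and the step as drawn is `COC(OC)[c:3]1[n:11][n:10][cH:1][n:8][n:5]1.[CH:6]#[CH:2]>>COC(OC)[C@@:3]12[N:11]=[N:10][C@@H:1]([N:8]=[N:5]1)[CH:2]=[CH:6]2`.

The step drawn here, read from left to right, is a Diels-Alder reaction of an azine with an alkyne.

What are the two molecules on the left? The azine is a tetrazine, a six-membered ring running C3, N11, N10, C1, N8, N5, with four nitrogens and two carbons. Its two carbons stand opposite each other across the ring. The alkyne is ethyne, in which a triple bond joins C6 and C2.

What sits at the reacting atoms? C3 carries a dimethoxymethyl group, a carbon with two methoxy groups and one hydrogen. C1 carries a hydrogen, and C6 and C2 carry one hydrogen each.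

What stands on the right? There is one molecule, bicyclic, with C3 and C1 as its bridgeheads. Three bridges of two atoms each join them: N11 and N10, N5 and N8, C6 and C2.

Which bonds are gone, and which change? In the drawing no bond is gone: every pair of atoms bonded on the left is still bonded on the right. C6-C2 is a double bond in the product. C3-N5, C3-N11, N8-C1 and N10-C1 each drop to a single bond. N5-N8 and N11-N10 each rise to a double bond.

Each reaction energy is the difference between the separate, relaxed molecules of the two sides: what the product side has, less what the reactant side has; a single level serves throughout, B3LYP-D3(BJ)/def2-SVP in the gas phase, for geometries and harmonic frequencies too; in this class two molecules become one; the free energies refer to 298.15 K and to ideal gases at 1 atm each; by the entropy term is meant minus the temperature times the step's change of entropy: plus where entropy falls, minus where it rises. The correction of this step is +15.8 kcal/mol: its reaction energy is -44.8 kcal/mol in electronic energy and -29.0 kcal/mol in free energy. Two molecules end as one, so free motion has turned into vibration: the entropy term alone comes to +13.6 kcal/mol; the rest of the correction, +2.2 kcal/mol, is zero-point energy and thermal enthalpy. Over all 30,148 computed steps in which two molecules become one, whatever their class, none larger than 28 non-hydrogen atoms, the corrections have +18.1 kcal/mol as their median, and four in five of them lie from +16.0 kcal/mol to +19.8 kcal/mol; without a class to go by, the rule by the count of molecules gives the estimate: the electronic reaction energy plus 18.1 kcal/mol, with a margin of 2.1 kcal/mol. That count is mostly of cycloadditions, though, and a whole class of any kind can lie outside its margin, often at about 15 kcal/mol. For the 182 steps counted in this class alone the correction has a median of +17.7 kcal/mol and spans +15.7 kcal/mol to +19.3 kcal/mol in four cases of five; the step told here stands inside that range. Knowing the class sharpens the estimate: add 17.7 kcal/mol to the electronic reaction energy of a further step to reach the one in free energy, margin 2.0 kcal/mol, the greatest distance from the median inside that range; at least four in five of the counted steps lie within it; both margins are on the correction between the two kinds of energy, neither on the level's own error. On this step, by the count of molecules alone, -44.8 kcal/mol plus 18.1 kcal/mol gives -26.7 kcal/mol, which lies 2.3 kcal/mol from the computed -29.0 kcal/mol: outside the count's margin of 2.1 kcal/mol. Worked with the class's median, -44.8 kcal/mol plus 17.7 kcal/mol comes to -27.1 kcal/mol, which lies 1.9 kcal/mol from the computed -29.0 kcal/mol, inside the class's margin of 2.0 kcal/mol; the nearer estimate is the class's.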